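`C[C:8]#[N+:6][O-:4].COB(OC)[C:1]#[CH:9]>>COB(OC)[c:1]1[o:4][n:6][c:8](C)[cH:9]1`

`C1CC1[C:8]#[N+:6][O-:4].COB(OC)[C:1]#[CH:9]>>COB(OC)[c:1]1[o:4][n:6][c:8](C2CC2)[cH:9]1`

The two reactions shown share their class: either one, taken from left to right as drawn, is a 1,3-dipolar cycloaddition of a nitrile oxide to an alkyne.

The one change: the methyl member has a methyl group where the cyclopropyl member has a cyclopropyl group, joined through one of its ring carbons. The left-hand side of each holds two molecules. One is a nitrile oxide, the chain C8, N6, O4, with C8 triple-bonded to N6, a positive formal charge on N6 and a negative formal charge on O4. The other is the same alkyne in both, with C1 triple-bonded to C9, a hydrogen on C9, and on C1 a boron atom bearing two methoxy groups. The right-hand side of each holds one molecule, with a ring of five atoms running C1, O4, N6, C8, C9. Two bonds are new there, C8-C9 and O4-C1, and they close that ring. The triple bonds C8-N6 and C9-C1 are drawn as double bonds on the right-hand side, and the formal charges on N6 and O4 are gone. The varied group sits directly on an atom whose bonds change, C8, on both sides; on the right-hand side the ring neighbours of C8 are N6 and C9.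

The structures of reactants and products were optimised once, in the gas phase, and both media use them; a difference of 1.0 kcal/mol or less is too close to call; above that, the lower reaction energy is the more negative or less positive one; for both members the reaction energy is taken between the separate, relaxed molecules of the two sides, right-hand side less left-hand side; the four reaction energies are electronic energies, computed at B3LYP-D3(BJ)/def2-SVP.

The reaction energies in the gas phase are -78.1 kcal/mol (the methyl member) and -79.2 kcal/mol (the cyclopropyl member); the difference comes to 1.1 kcal/mol, and the lower value belongs to the cyclopropyl member.

For the reaction energy in a conductor-like polarizable continuum model of acetonitrile the calculation returns -74.2 kcal/mol for the methyl member and -75.2 kcal/mol for the cyclopropyl member; neither is named as the lower, since 1.0 kcal/mol is too close to call.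

On paper, the cyclopropyl member's reaction forwards and the methyl member's backwards add up to an exchange, whose energy is the cyclopropyl member's reaction energy less the methyl member's.

From the gas phase to the conductor-like model of acetonitrile, +3.9 kcal/mol is the shift of the methyl member's reaction energy and +4.0 kcal/mol that of the cyclopropyl member's: the difference goes from -1.1 kcal/mol to -1.0 kcal/mol, a change of 0.1 kcal/mol.

In this class, where 245 pairs of 172 reactions are counted, a reaction energy shifts by 2.1 kcal/mol in the median, a difference by 0.4 kcal/mol (sizes only); eight in ten differences change by 0.9 kcal/mol at most; of 156 pairs with a lower member in the gas phase, that member is still the lower in the conductor-like model of acetonitrile in 139, the other one in none, and the call is too close in 17; the pairs counted for the class include this pair.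

In the case of one more pair from this class, the difference in the conductor-like model of acetonitrile can be put equal to the one in the gas phase, a rule that is off by 0.9 kcal/mol or less eight times out of ten; the ranking is kept in 139 of 156 ranked pairs; single reaction energies are shifted at least twice as much, 2.1 kcal/mol against 0.4 kcal/mol in the median; the 0.9 kcal/mol reflects how the differences scatter, not how accurate the continuum model is.

For this pair the rule is off by 0.1 kcal/mol, a miss within the 0.9 kcal/mol that covers eight pairs in ten; in the gas phase the lower reaction energy belongs to the cyclopropyl member; in the conductor-like model of acetonitrile the call is too close.

How often such an estimate holds was counted on some computed cases of the class; for further cases it may hold less often.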